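`O[CH2:9][CH2:8]/[N:2]=[O+:3]\[CH2-:1]`

Two bonds carry the skeletal change in this case: C1-C9 forms and C9-C8 breaks. The reactant `O[CH2:9][CH2:8]/[N:2]=[O+:3]\[CH2-:1]` is drawn with a formally negative methylene carbon, C1, on a formally positive oxygen, O3, which is doubly bonded to N2. N2 in turn bears the two-carbon chain C8 and C9, and C9 carries the hydroxyl group. In the product `O[CH2:9][CH2:1][O:3][N:2]=[CH2:8]` the carbon C9, with its hydroxyl group still attached, stands on C1, while C8 is left as a terminal methylene group on nitrogen. As drawn, C8-N2 rises to a double bond, N2-O3 drops to a single bond, and the formal charges on C1 and O3 are gone. The atoms C1, O3, N2, C8 and C9 are the ones involved, and in the calculation the reacting atoms form a ring of five atoms at the transition state. The whole reaction is `O[CH2:9][CH2:8]/[N:2]=[O+:3]\[CH2-:1]>>O[CH2:9][CH2:1][O:3][N:2]=[CH2:8]`.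

The drawn structures leave several matters open. Where along the path does the transition state lie? Do the bond changes take place in one stage or in several? How high is the barrier, and does a second level of theory give a different value? Each of these is taken up below, as far as the calculation addresses it.

Two conventions come before any number. For the energies, the level is B3LYP-D3(BJ)/def2-SVP in the gas phase and the energies are given in electronic energy, unless something else is named; a barrier is counted from the minimum at the reactant end of the path. For the bonding, bond orders are Wiberg bond orders in the IAO basis.

The quantities to look at along the path are the two distances from C9, one to C1 and one to C8, with their bond orders. On the reactant side of the stretch, at 25% of the stretch of the path in which the bonds change the electronic energy at B3LYP-D3(BJ)/def2-SVP in the gas phase is 31.3 kcal/mol above the minimum at the reactant end of the path, with C1-C9 at 2.45 Å (bond order 0.22), C9-C8 at 2.00 Å (0.67). The location of the saddle point is the next matter, and the transition state lies at 38% of the stretch of the path in which the bonds change. In terms of bonding, judged by how far the bond changes have come, the transition state is central.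

Beyond the saddle point the same two distances are again the ones to inspect. The computed path shows that at 49% of the stretch of the path in which the bonds change the electronic energy at B3LYP-D3(BJ)/def2-SVP in the gas phase is 32.5 kcal/mol above the minimum at the reactant end of the path, with C1-C9 at 2.27 Å (bond order 0.55), C9-C8 at 2.22 Å (0.30). Each of the two bonds also has a midpoint of its own change. For the new bond, C1-C9 reaches half of its change at 47% of the stretch of the path in which the bonds change; for the bond that is given up, C9-C8 reaches half of its change at 37% of that stretch. As to the number of stages, along the path the bonds change in one stage.

There remains the height of the climb. The path itself has a barrier in electronic energy above the minimum at the reactant end of the path at B3LYP-D3(BJ)/def2-SVP in the gas phase that comes to 35.1 kcal/mol. A single-point evaluation on the same geometries yields a barrier in electronic energy above the minimum at the reactant end of the path at ωB97M-V/def2-TZVP//B3LYP-D3(BJ)/def2-SVP in the gas phase that comes to 35.1 kcal/mol.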